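`C[Si](C)(C)[N:4]=[N+:5]=[N-:2].C/[CH:3]=[CH:8]/[N+](=O)[O-]>>C[Si](C)(C)[N:4]1[N:5]=[N:2][C@H:3](C)[C@H:8]1[N+](=O)[O-]`

`FC(F)(F)c1ccc([N:4]=[N+:5]=[N-:2])cc1.C/[CH:3]=[CH:8]/[N+](=O)[O-]>>C[C@H:3]1[N:2]=[N:5][N:4](c2ccc(C(F)(F)F)cc2)[C@@H:8]1[N+](=O)[O-]`

Read from left to right, both reactions drawn here are of one class: each is a 1,3-dipolar cycloaddition of an azide to an alkene.

Common to the trimethylsilyl member and the 4-(trifluoromethyl)phenyl member is the alkene: a three-carbon chain with its double bond between C3 and C8, a methyl group on C3 and a nitro group on C8, these two groups trans across the double bond. Common as well is the chain of three nitrogens in the azide, with N4 carrying the substituent, N5 in the middle with a formal positive charge, and N2 at the free end with a formal negative charge. In each reaction two new bonds form: N4-C8 forms between the substituted nitrogen and the carbon bearing the nitro group, and N2-C3 forms between the free-end nitrogen and the carbon bearing the methyl group. As drawn, no pair of atoms is parted: C8-C3 drops to a single bond, and N4-N5 drops to a single bond. The one group that is changed sits directly on N4, an atom that gains a bond. In the trimethylsilyl member, N4 carries a silicon atom with three methyl groups; in the 4-(trifluoromethyl)phenyl member, it carries a benzene ring, with the trifluoromethyl group further off, para to N4 on that ring. Each product is a five-membered ring of N4, N5, N2, C3 and C8, drawn with a double bond between N5 and N2 and with the changed group still on N4.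

The numbers compared are electronic energies in the gas phase; a barrier means, for both members, the height above the separated molecules; at 1.0 kcal/mol or less a gap counts as too close to call; each structure is the one optimised at B3LYP-D3(BJ)/def2-SVP, whatever the level of its energy.

At B3LYP-D3(BJ)/def2-SVP the calculation gives 12.4 kcal/mol for the trimethylsilyl member and 12.8 kcal/mol for the 4-(trifluoromethyl)phenyl member: the two lie 0.4 kcal/mol apart, too close to call.

At B3LYP-D3(BJ)/def2-TZVP, the trimethylsilyl member has a barrier of 18.8 kcal/mol and the 4-(trifluoromethyl)phenyl member one of 17.6 kcal/mol; between the two lies a gap of 1.2 kcal/mol, the 4-(trifluoromethyl)phenyl member being the lower.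

With the change of level the trimethylsilyl member's barrier moves by +6.4 kcal/mol and the 4-(trifluoromethyl)phenyl member's by +4.8 kcal/mol; with its sign, as the 4-(trifluoromethyl)phenyl member's barrier less the trimethylsilyl member's, the gap reads +0.4 kcal/mol and then -1.2 kcal/mol: a move of 1.6 kcal/mol.

Among 490 counted pairs that 505 reactions of the class form, the same change of level moves a barrier by 4.1 kcal/mol in the median and a pair's gap by 0.5 kcal/mol, sizes without sign; eight of ten gaps move by 1.0 kcal/mol or less; of the 278 pairs whose gap is called at B3LYP-D3(BJ)/def2-SVP, the order is kept at B3LYP-D3(BJ)/def2-TZVP by 234, turned round by none and too close to call for 44; the count holds this pair too.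

Should a further pair of this class come up, take the gap at B3LYP-D3(BJ)/def2-SVP as the estimate of the gap at B3LYP-D3(BJ)/def2-TZVP, usually to within 1.0 kcal/mol; against a gap's 0.5 kcal/mol, a barrier's own median move is 4.1 kcal/mol: twice as much or more; the 1.0 kcal/mol comes from the spread of the gaps' moves and holds nothing of the error of either level.

The gap of this pair moves by 1.6 kcal/mol, which lies beyond the 1.0 kcal/mol of eight in ten; too close to call at B3LYP-D3(BJ)/def2-SVP, the pair's order is called at B3LYP-D3(BJ)/def2-TZVP: the 4-(trifluoromethyl)phenyl member has the lower barrier.

How often such an estimate holds was counted on some computed cases of the class; for further cases it may hold less often.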